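Bonds to account for in `Fc1cc(F)cc([S@:2](=[O:3])[S:9][CH2:1]c2ccccc2)c1>>Fc1cc(F)cc([S:2][OH:3])c1.c1ccc([CH:1]=[S:9])cc1`: H1-O3 forms, H1-C1 breaks, S9-S2 breaks. Reading the drawing, S2 carries O3, the difluorophenyl ring and S9, while C1 carries the phenyl ring, S9 and two hydrogens, one of which is H1. The atoms H1, C1, S9, S2 and O3 form the chain where everything happens. H1 passes from C1 to O3, S2 keeps the ring and O3, and S9 stays on C1. In the drawn product C1-S9 rises to a double bond and S2-O3 drops to a single bond.

The step drawn here, read from left to right, is a syn elimination of a thiosulfinate over five centres, giving a thiocarbonyl compound and a sulfenic acid.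

The saddle point and the minima on both sides were optimised at B3LYP-D3(BJ)/def2-SVP, and every other level in these notes is a single point on those structures. Open questions for this one saddle point: how high does it stand above the reactant, and how far does that number differ from level to level? What does the reaction energy come to at each level?

Unless something else is named, barriers are counted from the reactant at its lowest located minimum and given in electronic energy, in the gas phase, at B3LYP-D3(BJ)/def2-SVP. The starting number for this step is a barrier of 14.3 kcal/mol in electronic energy above the reactant at its lowest located minimum at B3LYP-D3(BJ)/def2-SVP in the gas phase. Changing only the basis set yields a barrier of 21.8 kcal/mol in electronic energy above the reactant at its lowest located minimum at B3LYP-D3(BJ)/def2-TZVP//B3LYP-D3(BJ)/def2-SVP in the gas phase. A second functional on that basis set gives a barrier of 24.1 kcal/mol in electronic energy above the reactant at its lowest located minimum at M06-2X/def2-TZVP//B3LYP-D3(BJ)/def2-SVP in the gas phase. The remaining functional on that basis set comes out with a barrier of 26.3 kcal/mol in electronic energy above the reactant at its lowest located minimum at ωB97M-V/def2-TZVP//B3LYP-D3(BJ)/def2-SVP in the gas phase.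

Now the far end of the step, the sulfenic acid and the thiocarbonyl compound as two separate molecules. For this pair the calculation has a 9.0 kcal/mol reaction energy in electronic energy between the separate, relaxed molecules of the two sides at B3LYP-D3(BJ)/def2-SVP in the gas phase, and with only the basis set changed it has a 16.7 kcal/mol reaction energy in electronic energy between the separate, relaxed molecules of the two sides at B3LYP-D3(BJ)/def2-TZVP//B3LYP-D3(BJ)/def2-SVP in the gas phase. The two other functionals give a 13.3 kcal/mol reaction energy in electronic energy between the separate, relaxed molecules of the two sides at M06-2X/def2-TZVP//B3LYP-D3(BJ)/def2-SVP in the gas phase and a 16.0 kcal/mol reaction energy in electronic energy between the separate, relaxed molecules of the two sides at ωB97M-V/def2-TZVP//B3LYP-D3(BJ)/def2-SVP in the gas phase.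

Back to the saddle point, to write down each shift against the level of the geometry, in the same order. For the basis set change, in electronic energy in the gas phase, the change from B3LYP-D3(BJ)/def2-SVP to B3LYP-D3(BJ)/def2-TZVP//B3LYP-D3(BJ)/def2-SVP raises the barrier, counted from the reactant at its lowest located minimum, by 7.5 kcal/mol. For the second functional, in electronic energy in the gas phase, the change from B3LYP-D3(BJ)/def2-SVP to M06-2X/def2-TZVP//B3LYP-D3(BJ)/def2-SVP raises the barrier, counted from the reactant at its lowest located minimum, by 9.8 kcal/mol. For the remaining one, in electronic energy in the gas phase, the change from B3LYP-D3(BJ)/def2-SVP to ωB97M-V/def2-TZVP//B3LYP-D3(BJ)/def2-SVP raises the barrier, counted from the reactant at its lowest located minimum, by 12.0 kcal/mol.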